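`CC[C@@:7]1(c2ccccc2F)[CH2:1][C:9](=O)[O:5]1>>CC[C:7](c1ccccc1F)=[CH2:1].O=[C:9]=[O:5]`

`CC[C@@:7]1(C2CCCC2)[CH2:1][C:9](=O)[O:5]1>>CC[C:7](C1CCCC1)=[CH2:1].O=[C:9]=[O:5]`

The two reactions drawn here belong to one class: read from left to right, each is a loss of carbon dioxide from a beta-lactone ([2+2] cycloreversion to an alkene).

The single change between the two structures is one group: the 2-fluorophenyl member carries a benzene ring with fluorine on the carbon next to the point of attachment, and the cyclopentyl member carries a saturated five-membered carbon ring joined through one of its ring carbons. Each reactant contains a four-membered ring of three carbons and one oxygen, with an exocyclic carbonyl oxygen on one ring carbon. In both reactions the ring runs C7, C1, C9, O5 and back to C7; C7 also bears an ethyl group, C1 is a methylene carbon and C9 is the carbonyl carbon. Two bonds break in each reaction, C1-C9 and C7-O5. As drawn, C1-C7 rises to a double bond, and O5-C9 rises to a double bond. The group that differs stands directly on C7, a ring atom at which one of the breaking bonds ends. The products are carbon dioxide, built from C9, O5 and the carbonyl oxygen, and an alkene with its methylene end at C1, whose C7 keeps the ethyl group and the 2-fluorophenyl or cyclopentyl group.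

Which barrier is the lower is said only for gaps over 1.0 kcal/mol; both kinds of energy rest on the geometries computed at B3LYP-D3(BJ)/def2-SVP, and the harmonic frequencies are computed there too; the numbers compared are barriers at B3LYP-D3(BJ)/def2-SVP in the gas phase; both members' barriers are counted from the reactant at its lowest located minimum; a free energy here means 298.15 K and an ideal gas at 1 atm for every molecule.

For the 2-fluorophenyl member the barrier in electronic energy is 35.1 kcal/mol, for the cyclopentyl member it is 31.9 kcal/mol; the gap is 3.2 kcal/mol, and the lower barrier is the cyclopentyl member's.

The barriers in free energy are 31.8 kcal/mol for the 2-fluorophenyl member and 28.6 kcal/mol for the cyclopentyl member; the cyclopentyl member's is the lower by 3.2 kcal/mol.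

The change from electronic energy to free energy moves the 2-fluorophenyl member's barrier by -3.3 kcal/mol and the cyclopentyl member's by -3.3 kcal/mol: taken as the cyclopentyl member's barrier less the 2-fluorophenyl member's, the gap is -3.2 kcal/mol before the change and after, the same to the tenth.

For the 196 pairs counted in this class, which 106 reactions make up, the sizes of the moves have these medians: 3.1 kcal/mol for a barrier, 0.3 kcal/mol for a gap; for eight of ten gaps the move is 0.7 kcal/mol or less; of the 151 pairs whose gap is called in electronic energy, the order in free energy is the same in 142, the reverse in none and too close to call in 9; this pair is one of those counted.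

Turning to a further pair of the class, what the gap is in electronic energy serves as the estimate in free energy, and eight of ten stay within 0.7 kcal/mol of that; a barrier by itself moves by 3.1 kcal/mol in the median, at least twice as far as a gap (0.3 kcal/mol); how true the harmonic treatment is lies outside these numbers.

Worked on this pair: a move of 0.0 kcal/mol, within the allowance of 0.7 kcal/mol; the pair's order holds: the cyclopentyl member has the lower barrier in electronic energy and in free energy.

How often such an estimate holds was counted on some computed cases of the class; for further cases it may hold less often.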